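`CC(=O)[C:7]#[N+:4][N-:6]C.Clc1cccc([C:1]#[N:9])c1`

An acetyl group sits on C7 of the nitrile imine `CC(=O)[C:7]#[N+:4][N-:6]C`, and a methyl group sits on N6, at the other end of the chain C7, N4, N6. The nitrile `Clc1cccc([C:1]#[N:9])c1` carries a phenyl ring on C1, with a chlorine meta to the ring carbon that holds C1, and N9, at the end of its triple bond, has no substituent. The product side is one molecule, `CC(=O)[c:7]1[n:4][n:6](C)[c:1](-c2cccc(Cl)c2)[n:9]1`. As drawn, from left to right, this step is a 1,3-dipolar cycloaddition of a nitrile imine to a nitrile.

On the left, N4 carries the formal plus charge and N6 the formal minus charge, and the middle atom N4 bears no group. The product is drawn with no formal charges. Two bonds form. C7-N9 joins the carbon with the acetyl group to the nitrogen of the nitrile, and N6-C1 joins the nitrogen with the methyl group to the carbon with the chlorophenyl ring. The new bonds close a five-membered ring of three nitrogens and two carbons, running C7, N4, N6, C1, N9. The left side has two triple bonds, one in the nitrile imine and one in the nitrile; the right side has none. In the ring, the methyl group on N6 and the chlorophenyl ring on C1 stand on neighbouring atoms, and N4 and N9, both bare, flank C7 with its acetyl group.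

One set of geometries, optimised at B3LYP-D3(BJ)/def2-SVP, serves both levels; each reaction energy is taken between the separate, relaxed molecules of the two sides; the energies are electronic, in the gas phase. From B3LYP-D3(BJ)/def2-SVP to ωB97M-V/def2-TZVP this step's reaction energy goes from -82.2 kcal/mol to -84.7 kcal/mol, a shift of -2.5 kcal/mol. In this class, with 63 steps counted, shifts run from -3.8 kcal/mol to -0.7 kcal/mol in eight cases of ten, with a median of -1.9 kcal/mol; this step, one of those counted, lies inside that span. For a further step in this class, its reaction energy at B3LYP-D3(BJ)/def2-SVP less 1.9 kcal/mol stands for the one at ωB97M-V/def2-TZVP; the margin is 1.9 kcal/mol (how far the span above reaches from its median); the margin tells how well the one level can stand in for the other in this class, not how accurate either is. This step by the rule: -82.2 kcal/mol less 1.9 kcal/mol comes to -84.1 kcal/mol, where ωB97M-V/def2-TZVP gives -84.7 kcal/mol; the difference, 0.6 kcal/mol, is inside the margin.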